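`CCC(=O)C(C)(C)[c:3]1[n:8][s:9][c:4](=O)[o:5]1>>CCC(=O)C(C)(C)[C:3]#[N+:8][S-:9].O=[C:4]=[O:5]`

`CC(=O)OCC(C)(C)[c:3]1[n:8][s:9][c:4](=O)[o:5]1>>CC(=O)OCC(C)(C)[C:3]#[N+:8][S-:9].O=[C:4]=[O:5]`

As drawn, from left to right, either reaction is a loss of carbon dioxide from a 1,3,4-oxathiazol-2-one to a nitrile sulfide.

The single change between the two structures lies in one group: a propanoyl group in the propanoyl member, an acetoxymethyl group in the acetoxymethyl member. In the propanoyl member, a ketone carbonyl carbon is the point of attachment. In the acetoxymethyl member, a methylene carbon is the point of attachment, and its oxygen carries an acetyl group. The rest of the two molecules is identical. Each holds a five-membered ring of C3, N8, S9, C4 and O5, and C4 bears a carbonyl oxygen outside the ring. C3 carries a quaternary carbon with two methyl groups, and the changed group is bonded to this quaternary carbon. The changed group thus stands one atom away from C3, on a carbon that neither gains nor loses a bond. In both reactions two ring bonds break, C3-O5 and S9-C4, and no new bond forms between separate atoms. C4-O5 rises to a double bond, and C3-N8 rises to a triple bond. The products are carbon dioxide, which holds C4, O5 and the carbonyl oxygen, and a nitrile sulfide that keeps the changed group. In the nitrile sulfide, N8 has a positive formal charge and the terminal S9 a negative one.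

Electronic energy and the level B3LYP-D3(BJ)/def2-SVP apply to every barrier here; no lower barrier is named where the two lie within 1.0 kcal/mol; the two barriers have the same kind of zero: the reactant at its lowest located minimum; the energies in both media rest on the geometries optimised in the gas phase.

In the gas phase one finds a barrier of 31.9 kcal/mol for the propanoyl member and of 34.4 kcal/mol for the acetoxymethyl member, a gap of 2.5 kcal/mol with the propanoyl member as the lower.

The propanoyl member comes to a barrier of 30.4 kcal/mol in a conductor-like polarizable continuum model of acetonitrile, the acetoxymethyl member to one of 32.5 kcal/mol, a gap of 2.1 kcal/mol with the propanoyl member as the lower.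

Set against the gas phase, the conductor-like model of acetonitrile moves the propanoyl member's barrier by -1.5 kcal/mol and the acetoxymethyl member's by -1.9 kcal/mol; with its sign, as the acetoxymethyl member's barrier less the propanoyl member's, the gap reads +2.5 kcal/mol and then +2.1 kcal/mol: a move of 0.4 kcal/mol.

Among 189 counted pairs that 157 reactions of the class form, a single barrier moves by a median of 1.1 kcal/mol, the gap of a pair by a median of 0.5 kcal/mol, signs left aside; eight of ten gaps stay within 1.3 kcal/mol; of the 73 pairs whose gap is called in the gas phase, the order in the conductor-like model of acetonitrile is the same in 51, the reverse in none and too close to call in 22; the count takes in this pair too.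

With a further pair of the class in view, take the gap in the gas phase as the estimate of the gap in the conductor-like model of acetonitrile, usually to within 1.3 kcal/mol; a barrier by itself moves by 1.1 kcal/mol in the median, at least twice as far as a gap (0.5 kcal/mol); these numbers are on the change of medium alone, not on how true the continuum model is.

For this pair the gap's move is 0.4 kcal/mol: within the 1.3 kcal/mol that covers eight cases of ten; the pair's order holds: the propanoyl member has the lower barrier in the gas phase and in the conductor-like model of acetonitrile.

How often such an estimate holds was counted on some computed cases of the class; for further cases it may hold less often.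

With the geometries unchanged, a better level, ωB97M-V/def2-TZVP, gives gas-phase barriers of 38.6 kcal/mol for the propanoyl member and 41.8 kcal/mol for the acetoxymethyl member.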